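`C[C:1](=[CH2:9])[C:6](c1ccccc1Cl)=[N+:3]=[N-:5]`

I start with the drawing. C6 carries the diazo group and a phenyl ring with chlorine on its ortho carbon. N3 is bonded to C6 and has a formal plus charge, and N5 is the terminal nitrogen with a formal minus charge. C6 is also bonded to C1, which bears a methyl group and a double bond out to the methylene end C9. That gives me a chain of five atoms: C9, C1, C6, N3, N5. I write the step down: `C[C:1](=[CH2:9])[C:6](c1ccccc1Cl)=[N+:3]=[N-:5]>>C[C:1]1=[C:6](c2ccccc2Cl)[N:3]=[N:5][CH2:9]1`.

The step drawn here, read from left to right, is a 1,5-electrocyclisation of a vinyldiazo compound to a 3H-pyrazole.

Now I read the changes. The new bond is C9-N5. C9-C1 drops to a single bond. C1-C6 rises to a double bond, and C6-N3 drops to a single bond. The product holds a five-membered ring, with the methyl group and the chlorophenyl ring on neighbouring ring carbons.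

Now the questions. How high is the climb to the saddle point? Which number do I mean when I say the barrier? Does that number stay put when the method changes on the same geometries? What does a continuum solvent do to it? Where does the step end up?

I fix my convention now: unless something else is named, barriers are counted from the reactant at its lowest located minimum and given in electronic energy, in the gas phase, at ωB97M-V/def2-TZVP//B3LYP-D3(BJ)/def2-SVP. The saddle point gives a 25.3 kcal/mol barrier above the reactant at its lowest located minimum, in electronic energy at ωB97M-V/def2-TZVP//B3LYP-D3(BJ)/def2-SVP in the gas phase.

That is one number for one saddle point. I keep the geometries and change the method. On the geometries optimised at B3LYP-D3(BJ)/def2-SVP, the saddle point's and those of the minima on both sides, the barrier in electronic energy above the reactant at its lowest located minimum in the gas phase comes to 24.3 kcal/mol at B3LYP-D3(BJ)/def2-SVP, 24.3 kcal/mol at PBE0-D3(BJ)/def2-SVP, 24.0 kcal/mol at PBE0-D3(BJ)/def2-TZVP, 26.5 kcal/mol at ωB97X-D/def2-TZVP and 25.3 kcal/mol at ωB97M-V/def2-TZVP.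

I go through the shifts one at a time, each against the method of the geometry itself. Set against B3LYP-D3(BJ)/def2-SVP, PBE0-D3(BJ)/def2-SVP//B3LYP-D3(BJ)/def2-SVP moves the barrier, counted from the reactant at its lowest located minimum, by 0.0 kcal/mol: the two values count as about the same; both barriers are in electronic energy in the gas phase. Next, set against B3LYP-D3(BJ)/def2-SVP, PBE0-D3(BJ)/def2-TZVP//B3LYP-D3(BJ)/def2-SVP moves the barrier, counted from the reactant at its lowest located minimum, by 0.3 kcal/mol: the two values count as about the same; both barriers are in electronic energy in the gas phase. Then, set against B3LYP-D3(BJ)/def2-SVP, ωB97X-D/def2-TZVP//B3LYP-D3(BJ)/def2-SVP raises the barrier, counted from the reactant at its lowest located minimum, by 2.2 kcal/mol; both barriers are in electronic energy in the gas phase.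

Last comes the medium, with two continuum models for each of two solvents. At B3LYP-D3(BJ)/def2-SVP, in electronic energy, a conductor-like polarizable continuum model of acetonitrile in place of the gas phase lowers the barrier, counted from the reactant at its lowest located minimum, by 1.2 kcal/mol. With the other model, at B3LYP-D3(BJ)/def2-SVP, in electronic energy, the SMD (solvation model based on density) continuum model of acetonitrile in place of the gas phase lowers the barrier, counted from the reactant at its lowest located minimum, by 1.7 kcal/mol. For the second solvent, at B3LYP-D3(BJ)/def2-SVP, in electronic energy, a conductor-like polarizable continuum model of toluene in place of the gas phase moves the barrier, counted from the reactant at its lowest located minimum, by 0.5 kcal/mol: the two values count as about the same. With its other model, at B3LYP-D3(BJ)/def2-SVP, in electronic energy, the SMD (solvation model based on density) continuum model of toluene in place of the gas phase moves the barrier, counted from the reactant at its lowest located minimum, by 0.9 kcal/mol: the two values count as about the same.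

Now I look at where the step leads. The step shows a reaction energy of -9.4 kcal/mol between the minima at the two ends of the path, in electronic energy at B3LYP-D3(BJ)/def2-SVP in the gas phase. The path shows a reaction energy of -16.1 kcal/mol between the minima at the two ends of the path, in electronic energy at ωB97M-V/def2-TZVP//B3LYP-D3(BJ)/def2-SVP in the gas phase.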